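Notes to self, the reaction as drawn: `O=c1o[cH:1][cH:7][cH:8][cH:2]1.N#Cc1ccc([CH:6]=[CH2:5])cc1>>N#Cc1ccc([C@@H:6]2[C@H:2]3C(=O)O[C@H:1]([CH:7]=[CH:8]3)[CH2:5]2)cc1`. As drawn, from left to right, this step is a Diels-Alder reaction of a 2-pyrone with an alkene.

Bonds to make: C2-C6 and C1-C5, two new carbon-carbon sigma bonds. No bond breaks in this step as drawn; everything else is a change of order. C2-C8 drops to a single bond, C7-C1 drops to a single bond, and C6-C5 drops to a single bond. C8-C7 rises to a double bond.

Now the partners. The pyrone is a six-membered ring of five carbons and one oxygen, and the ring oxygen and the carbonyl carbon are neighbours, which makes it a cyclic ester. The other four ring carbons run C1, C7, C8, C2 and form the diene, with double bonds drawn at C7-C1 and C2-C8. Each of the four carries one hydrogen. C1 is the end bonded to the ring oxygen, and C2 is the end bonded to the carbonyl carbon. C7 and C8 are the inner pair and carry nothing else.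

The alkene partner is a benzene ring with a vinyl group and, para to it, a cyano group. C6 is the vinyl carbon on the benzene ring and carries one hydrogen. C5 is the methylene end.

The pairing as drawn puts the aryl-bearing C6 on the carbonyl end of the diene, at C2, and the methylene C5 on the oxygen end, at C1.

New in the product is a six-membered carbon ring, C1, C7, C8, C2, C6, C5, with its one double bond at C8-C7. The ester unit stays as a bridge between C1 and C2, and the skeleton is now bicyclic. C1, C2 and C6 are drawn as stereocentres.

In this class two molecules meet at the saddle point; level, geometries and harmonic frequencies: B3LYP-D3(BJ)/def2-SVP; ideal gases, 298.15 K, 1 atm each; barriers count from the separated molecules. Added here are the changes in zero-point energy and thermal enthalpy and the entropy term, which is minus the temperature times the change in entropy. The barrier goes from 13.6 kcal/mol in electronic energy to 28.6 kcal/mol in free energy: by +15.0 kcal/mol. The entropy term alone comes to +14.2 kcal/mol: at the saddle point two molecules move as one unit, and free motion has turned into vibration. Four in five of 34 counted reactions of the class show a correction from +14.8 kcal/mol to +16.1 kcal/mol, median +15.5 kcal/mol; here it lies inside that range. A margin of 0.7 kcal/mol around the electronic barrier plus 15.5 kcal/mol took in at least four in five of these reactions: keep it for a further reaction. Here: 29.1 kcal/mol by the sum, 28.6 kcal/mol by the calculation: 0.5 kcal/mol apart, inside the margin.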